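Look at the reactant `[H]/[N:6]=[CH:5]/[C:2]1(O)C(=C)[C:4]1(C)[OH:8]` and see which groups sit where. You have a three-membered carbon ring. One ring carbon, C2, carries a hydroxyl group and the imine carbon C5, which is doubly bonded to N6. Another ring carbon, C4, carries a methyl group and the hydroxyl oxygen O8, which holds H8. The third ring carbon bears an exocyclic methylene group and keeps it throughout.

Which bonds must change to reach `C=C([C:4](C)=[O:8])/[C:2](O)=[CH:5]\[NH2:6]`? The N6-H8 bond forms and the O8-H8 bond breaks. The ring bond C2-C4 breaks. On the drawing, C4-O8 rises to a double bond, C2-C5 rises to a double bond, and N6-C5 drops to a single bond. Count the atoms involved, O8, C4, C2, C5, N6 and H8, and you have a ring of six atoms at the transition state.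

What would you expect from the structures alone? A forecaster who saw only the drawings reasoned that the opening of the small ring should push the system forward. It reasoned that the ring bond should be the weakest link, so that bond would change ahead of the loss of the hydrogen from oxygen. The forecaster pictured the growing carbonyl as making the hydroxyl hydrogen acidic, while the nitrogen would become basic. The forecaster thought the motion would be continuous, with no hidden intermediate. It expected the product to lie far below the reactant, so the transition state should come early. The forecaster argued that ring opening and the cyclic hydrogen shuttle should keep the barrier below that of an ordinary reaction of this type.

Now walk along the path. Two conventions before the numbers: unless something else is named, an energy here is an electronic energy at B3LYP-D3(BJ)/def2-SVP in the gas phase, and a barrier is counted from the minimum at the reactant end of the path. Also, by bond order is meant the Wiberg bond order in the IAO basis, by charge the IAO charge.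

Watch three things on the way up, namely where H8 stands between O8 and N6, and what has become of the ring bond. The calculation gives this point on the climb: 24% into the stretch of the path in which the bonds change, the electronic energy at B3LYP-D3(BJ)/def2-SVP in the gas phase stands at 2.8 kcal/mol above the minimum at the reactant end of the path; N6-H8 is 1.64 Å long (bond order 0.19), O8-H8 is 1.01 Å long (0.67), C2-C4 is 1.81 Å long (0.59).

Where is the top? According to the calculation, the transition state lies at 38% of the stretch of the path in which the bonds change. On the position of the transition state: the blind forecast that the transition state would be early holds: judged by how far the bond changes have come, the transition state is early.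

How high is it? The calculation gives a barrier of 3.4 kcal/mol in electronic energy above the minimum at the reactant end of the path at B3LYP-D3(BJ)/def2-SVP in the gas phase. With the second functional on the same geometries it gives a barrier of 7.6 kcal/mol in electronic energy above the minimum at the reactant end of the path at ωB97M-V/def2-TZVP//B3LYP-D3(BJ)/def2-SVP in the gas phase. On the height: the blind forecast of 22.0 kcal/mol for the barrier in electronic energy above the minimum at the reactant end of the path at B3LYP-D3(BJ)/def2-SVP in the gas phase came out 18.6 kcal/mol too high.

Past the top, look again at H8 and at the distance across the former ring. In the calculation, 74% into the stretch of the path in which the bonds change, the electronic energy at B3LYP-D3(BJ)/def2-SVP in the gas phase stands at -11.2 kcal/mol above the minimum at the reactant end of the path; N6-H8 is 1.05 Å long (bond order 0.74), O8-H8 is 1.50 Å long (0.16), C2-C4 is 2.12 Å long (0.16).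

How do the two bonds to H8 relate? The calculation finds that along the path O8-H8 and N6-H8 change together. For the ring bond against the hydroxyl bond: the blind forecast that C2-C4 would change before O8-H8 along the path has the numbers leaning its way: they put C2-C4 ahead on the climb, though not by enough on every measure for a firm call. And on the number of stages: the forecast that the path would run in one stage holds: along the path the bonds change in one stage.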